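Question: for `F[C:1]([CH:6]=[CH2:9])=[CH2:8].c1cncc(C[CH:2]=[O:7])c1>>F[C:1]1=[CH:6][CH2:9][C@@H:2](Cc2cccnc2)[O:7][CH2:8]1`, which bonds change, what does the transition state look like and how high is the barrier?

On seeing the structures, the forecaster thought that the two molecules were poorly matched for reacting with each other. As drawn, from left to right, this step is a hetero-Diels-Alder reaction of a diene with a heterodienophile. Partner A is `[CH2:9]=[CH:6][C:1](=[CH2:8])F`, which bears C1, C6, C8 and C9, and partner B is `[O:7]=[CH:2]Cc1cccnc1`, which bears C2 and O7.

Start with what the drawing shows. C8 and C9 are the two methylene ends of partner A, C1 between them carries the fluorine, and C6 carries one hydrogen. C2 is the carbonyl carbon of partner B, with O7 as its oxygen, and a methylene link joins C2 to the pyridine ring. C9 joins C2 and C8 joins O7, so two bonds form, C9-C2 and C8-O7, and a ring of six atoms closes: C1, C6, C9, C2, O7 and C8. In that ring C6-C1 rises to a double bond, while C9-C6, C1-C8 and C2-O7 each drop to a single bond. Three double bonds of the reactants thus give way to one double bond in the product, which still bears the fluorine on C1. The pyridine ring stays as drawn, and C2 becomes a stereocentre.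

The forecaster reasoned that partner B carried an unactivated carbonyl group with no electron-withdrawing group on C2. It reasoned that the fluorine on C1 would withdraw through the sigma framework and donate weakly through its lone pairs, and that partner A would be no strong donor. The forecaster expected this mismatch to show in the electronic barrier. The forecaster argued that two molecules combining into one would lose translational and rotational freedom, and that this loss would add to the free energy of activation. The forecaster inferred its figure for the free-energy barrier from these two points.

On the geometry, the forecaster reasoned that C2 would be a polarizable, electrophilic partner for C9. It reasoned that the oxygen was hard and carried the negative end of the carbonyl dipole. The forecaster expected C8-O7 to be the longer of the two forming bonds at the saddle point. The transition state as a whole was expected to be central between reactant and product.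

Now the calculation. The saddle point is exo, and the reacting atoms in it form a ring of six atoms. The calculated product ring has a C9-C2 distance of 1.53 Å at the product end of the path and a C8-O7 distance of 1.41 Å. The optimised saddle structure has a C9-C2 distance of 2.02 Å at the transition state. The forecast of 2.05 Å for C9-C2 was 0.03 Å too long, which counts as a hit. For the other forming bond, the same structure shows a C8-O7 distance of 2.05 Å. The forecast of 2.38 Å for C8-O7 was 0.33 Å too long.

The charges are IAO charges and the bond orders are of Wiberg's kind, in the IAO basis, at B3LYP-D3(BJ)/def2-SVP. Within partner A the optimised structure has a bond order of 1.39 for C6-C1 at the transition state, a bond order of 1.41 for C9-C6 and a bond order of 1.43 for C1-C8. The carbonyl group of partner B has a bond order of 1.43 for C2-O7. For the new bonds, C9-C2 has made 49% of its change in bond order, and C8-O7 has made 36% of its change in bond order. The two forming bonds have made 43% of their change in bond order on average, with a synchronicity of 0.85 at the transition state. The blind forecast that the transition state would be central holds: this is a central transition state. The path has a single stage.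

Charge passes between the molecules along this path: partner A has given up 0.21 e of charge at the transition state, and partner B has taken up 0.21 e of charge at the transition state. The methylene end that meets the oxygen carries -0.34 e on C8 at the reactant end of the path and then -0.17 e on C8 at the transition state.

The frontier orbitals of the separate molecules come next. Partner A has the HOMO of partner A at -6.6 eV at B3LYP-D3(BJ)/def2-SVP and the LUMO of partner A at -1.3 eV at B3LYP-D3(BJ)/def2-SVP. Partner B has the HOMO of partner B at -6.9 eV at B3LYP-D3(BJ)/def2-SVP and the LUMO of partner B at -1.0 eV at B3LYP-D3(BJ)/def2-SVP. The gap from the HOMO of partner A to the LUMO of partner B at B3LYP-D3(BJ)/def2-SVP, 5.6 eV, and the gap from the HOMO of partner B to the LUMO of partner A at B3LYP-D3(BJ)/def2-SVP, 5.6 eV, are about the same.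

Turning to energies, unless the sentence names something else, read every energy as free energy (low modes after Grimme, 1 atm) at B3LYP-D3(BJ)/def2-TZVP on geometries from B3LYP-D3(BJ)/def2-SVP in the gas phase and every barrier as measured from the separated molecules. Building the saddle structure from its two parts has a cost and a return: the 27.6 kcal/mol of electronic energy to distort partner A, the 15.7 kcal/mol of electronic energy to distort partner B and the electronic interaction energy of -21.5 kcal/mol between them add up to the barrier of 21.8 kcal/mol in electronic energy above the separated molecules at B3LYP-D3(BJ)/def2-SVP in the gas phase. For the whole step, the computed balance is a reaction energy that comes to -0.2 kcal/mol in free energy (low modes after Grimme, 1 atm) between the separate, relaxed molecules of the two sides at B3LYP-D3(BJ)/def2-TZVP//B3LYP-D3(BJ)/def2-SVP in the gas phase.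

Now the height of the free-energy climb. One set of structures, the saddle point and the minima on both sides as optimised at B3LYP-D3(BJ)/def2-SVP, gives a barrier in free energy (low modes after Grimme, 1 atm) above the separated molecules in the gas phase of 38.2 kcal/mol at B3LYP-D3(BJ)/def2-SVP, 44.2 kcal/mol at ωB97M-V/def2-TZVP, 43.1 kcal/mol at ωB97X-D/6-311+G(d,p), 41.6 kcal/mol at ωB97X-D/def2-SVP and 41.8 kcal/mol at B3LYP-D3(BJ)/def2-TZVP. The blind forecast of 33.0 kcal/mol for the barrier in free energy (low modes after Grimme, 1 atm) above the separated molecules at B3LYP-D3(BJ)/def2-TZVP//B3LYP-D3(BJ)/def2-SVP in the gas phase was 8.8 kcal/mol too low. On the same geometries the more reliable ωB97M-V/def2-TZVP gives this step a reaction energy of -7.4 kcal/mol in free energy.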